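I start with what the forecaster could see. It had the structures, the bonds that change, the level, the medium and the question asked. It had no number of the calculation. I begin in the same place, with the drawing. The reaction is `CC(C)[N:4]=[N+:7]=[N-:8].C/[CH:6]=[CH:3]/OC(F)(F)F>>CC(C)[N:4]1[N:7]=[N:8][C@@H:3](OC(F)(F)F)[C@@H:6]1C`. The step drawn here, read from left to right, is a 1,3-dipolar cycloaddition of an azide to an alkene. Partner A is `CC(C)[N:4]=[N+:7]=[N-:8]`, which bears N4, N7 and N8, and partner B is `C/[CH:6]=[CH:3]/OC(F)(F)F`, which bears C3 and C6.

I read the atoms one by one. N4 carries the isopropyl group. N7 stands in the middle of the chain of three nitrogens. N8 is the terminal atom of that chain. C3 carries the trifluoromethoxy group through its oxygen. C6 carries the methyl group. Two bonds form: N4-C6 and N8-C3. C6-C3 drops to a single bond. N4-N7 drops to a single bond. The three nitrogens and the two carbons close into a ring of five atoms. That much is plain from the drawing.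

Now the forecaster's reasoning. The forecaster reasoned that the oxygen on C3 would donate into the double bond of partner B. It expected this donation to make C6 the nucleophilic end. The forecaster assumed the trifluoromethyl group would weaken that donation. The forecaster mistook N4 for the electrophilic end of partner A, which in an azide is the terminal nitrogen, here N8. On that mistaken premise, N4-C6 should be the more developed bond at the saddle point. N8-C3 should stay the longer of the two.

The forecaster then turned to the barrier. It expected partner A to be a sluggish dipole. It thought partner B would be only weakly activated. The forecaster argued that groups at both alkene carbons and the isopropyl group on N4 would interfere with approach. The forecaster inferred its barrier from these three points. Last came the look of the saddle point. The forecaster pictured the forming bonds as still long, with the dipole bent and the alkene pyramidalized. It concluded that the transition state would be central.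

Now the calculation. I go to the saddle point and take the new bonds one at a time. The optimised structure has N4-C6 at 2.12 Å at the transition state. The forecast of 2.10 Å for N4-C6 was 0.02 Å too short, which counts as a hit. On to the second new bond. In the calculation I find N8-C3 at 2.15 Å. The forecast of 2.30 Å for N8-C3 was 0.15 Å too long, which counts as a hit. I want a scale for these two lengths, so I look at the finished ring. It closes with N4-C6 at 1.47 Å at the product end of the path and N8-C3 at 1.47 Å.

Lengths give me the geometry. I also want a measure of progress. The bond orders are of Wiberg's kind, in the IAO basis and the charges are IAO charges, at B3LYP-D3(BJ)/def2-SVP. How far have the two new bonds come? The bond order of N4-C6 at the transition state, 0.34, and that of N8-C3, 0.35, are about the same. N4-C6 stands at 35% of its change in bond order at the transition state. N8-C3 stands at 35% of its change in bond order. The two forming bonds have made 35% of their change in bond order on average. On its position along the path, the blind forecast that the transition state would be central does not hold: the saddle point is early.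

I commit to that and ask about the timing. At the transition state, N8-C3 and N4-C6 are about equally far along. The step carries a synchronicity of 1.00 at the transition state. Along the path the bonds change in one stage. What of the bonds in the two partners? At the saddle point I read a bond order of 1.44 for N4-N7 at the transition state, a bond order of 2.07 for N7-N8 and a bond order of 1.50 for C6-C3. How much charge moves between the partners? Partner A has taken up 0.03 e of charge at the transition state, and partner B has given up 0.03 e of charge at the transition state.

That leaves the energy. The level is ωB97M-V/def2-TZVP//B3LYP-D3(BJ)/def2-SVP in the gas phase, the energies are given in electronic energy and a barrier is counted from the separated molecules, unless something else is named. I take the end of the step to begin with. The two sides lie apart by a -31.5 kcal/mol reaction energy at ωB97M-V/def2-TZVP//B3LYP-D3(BJ)/def2-SVP in the gas phase, in electronic energy, between the separate, relaxed molecules of the two sides. Then I ask what the saddle point costs each partner. The electronic distortion energy of partner B at B3LYP-D3(BJ)/def2-SVP in the gas phase, 11.4 kcal/mol, is smaller than that of partner A, 22.4 kcal/mol. I put the interaction beside those two costs. The 22.4 kcal/mol of electronic energy to distort partner A, the 11.4 kcal/mol of electronic energy to distort partner B and the electronic interaction energy of -17.8 kcal/mol between them add up to the barrier of 16.0 kcal/mol in electronic energy above the separated molecules at B3LYP-D3(BJ)/def2-SVP in the gas phase. Now the height of the climb. It comes out as a barrier of 23.8 kcal/mol at ωB97M-V/def2-TZVP//B3LYP-D3(BJ)/def2-SVP in the gas phase, in electronic energy, above the separated molecules. The blind forecast of 24.0 kcal/mol for the barrier in electronic energy above the separated molecules at ωB97M-V/def2-TZVP//B3LYP-D3(BJ)/def2-SVP in the gas phase was 0.2 kcal/mol too high, which counts as a hit.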